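Bonds to make and break, by label, read off the reaction as drawn: `FC(F)(F)c1cccc([C:1](=[O:6])[N-:3][N+:8]#[C:9]c2ccccc2)c1>>FC(F)(F)c1cccc(-[c:1]2[o:6][c:9](-c3ccccc3)[n:8][n:3]2)c1`. C9-O6 forms. It is the one new bond, joining two atoms that are unconnected in the reactant. No bond breaks outright, and the other three on my list change order. C1-O6 drops to a single bond. N3-C1 gains double-bond character. C9-N8 is drawn triple in the reactant and ends up as a bond of the new ring.

As drawn, from left to right, this step is a ring closure of an N-acyl nitrile imine to a 1,3,4-oxadiazole.

Now the reactant, atom by atom. C1 is the carbonyl carbon: it has its double bond to O6, a single bond to N3, and a bond to a benzene ring. That benzene ring carries a trifluoromethyl group meta to the carbon bearing C1. N3 is the formally negative nitrogen and is bonded to C1 and to the second nitrogen, N8. N8 is the formally positive nitrogen, with its triple bond to C9. C9 carries a plain phenyl group with no further substituent. So the two charges stand on adjacent nitrogens and the molecule is neutral overall. None of the labelled atoms bears a hydrogen.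

Walking along the chain gives O6, C1, N3, N8, C9: five atoms, with O6 at one end and C9 at the other. Joining those two ends closes a five-membered ring, so the product ring runs C1, O6, C9, N8, N3 and back to C1. In the product, O6 lies between the two ring carbons and the two nitrogens are neighbours, still bonded to each other. Neither nitrogen has a formal charge any more.

The groups outside the ring stay where they were. The trifluoromethyl-bearing benzene ring remains on C1 and the phenyl group remains on C9, so the two aryl groups flank O6 in the product. Every atom of the new ring comes from the one reactant molecule, which makes this an intramolecular closure with no partner involved.

At B3LYP-D3(BJ)/def2-SVP in the gas phase: electronic energies, counted from the minimum at the reactant end of the path; a bond's progress is the share made of its change in Wiberg bond order between the path's two ends. The step has a barrier of 6.6 kcal/mol and a reaction energy of -31.4 kcal/mol. At the saddle point C9-O6 measures 2.30 Å (bond order 0.22). There the forming bond has come 17% of its way; in its class, 44 steps computed alike, the median is 16% and eight of ten lie between 16% and 17%: this step lies at the upper edge of that span, within a point of its end. Halved at the median of their reaction energies, -31.9 kcal/mol, these steps show a median of 16% at the saddle points of the more downhill half and of 17% in the other half: within a point of each other: in this class the two halves do not part; this step is of the less downhill half. Its class beside two others computed alike, in the order of their median reaction energies; each gives that median and the median of how far the bonds have come at the saddle points: this step's class, 44 steps: -31.9 kcal/mol, 16%; a Diels-Alder reaction of an azine with an alkene, 219 steps: -6.8 kcal/mol, 42%; a [1,5]-sigmatropic shift of an acyl group around a cyclopentadiene ring, 97 steps: -1.7 kcal/mol, 50%. Within one point of the median of this step's class: there lie eight of ten or more of its steps, and so much a next step of the class has to allow for. This step's reaction energy is better taken from ωB97M-V/def2-TZVP, which on the same geometries gives -39.8 kcal/mol. At ωB97M-V/def2-TZVP the median reaction energy for this step's class would be about -41 kcal/mol in place of -31.9 kcal/mol. At ωB97M-V/def2-TZVP the median reaction energy for the Diels-Alder reaction of an azine with an alkene would be about -13 kcal/mol in place of -6.8 kcal/mol.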